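Which bonds have to be made and broken in `O=[C:7]([N:8]=[N+:2]=[N-:5])[c:9]1ccc(Cl)cc1>>[N:5]#[N:2].O=[C:7]=[N:8][c:9]1ccc(Cl)cc1`? One new bond is made: C9-N8 forms. Two bonds are broken: C9-C7 breaks, and N8-N2 breaks. The starting acyl azide is `[N-]=[N+]=NC(=O)c1ccc(Cl)cc1`, and the two drawn products are `N#N` and `O=C=Nc1ccc(Cl)cc1`.

What becomes of the other bonds among these atoms? Two of them stay in place and change their drawn order. C7-N8 rises to a double bond, and N2-N5 rises to a triple bond.

How does the bookkeeping come out at N8? This atom starts with a double bond to N2 and a single bond to C7. It ends with a single bond to C9 and a double bond to C7. Counted by drawn order, it carries three bonds on both sides, shared between two neighbours.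

And at the two carbons? C7 starts with oxygen, N8 and C9 as neighbours, and it ends with oxygen and N8 alone. Its second bond to N8 takes the place of the bond to C9. C9 keeps its two ring neighbours and swaps C7 for N8 as its third. The chlorinated ring thus moves from carbon to nitrogen.

What happens at the far end of the azide? N2 and N5 leave as a nitrogen molecule. As drawn, N2 carries a formal plus and N5 a formal minus in the reactant, and both products are drawn with no formal charges.

What stands apart from all this? The six ring carbons keep their ring, the chlorine stays para to C9, and the carbon-oxygen double bond is drawn double on both sides.

Energies are electronic, at B3LYP-D3(BJ)/def2-SVP; the barrier is counted from the minimum at the reactant end of the path; each number in a solvent rests on single points at the gas-phase geometries and is set against the gas phase; 0.5 kcal/mol or less counts as about the same. The calculation assigns this step a barrier of 41.1 kcal/mol in the gas phase.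

With the conductor-like model, acetonitrile lowers the barrier by 2.3 kcal/mol; toluene lowers it by 1.3 kcal/mol. With SMD, acetonitrile lowers the barrier by 1.8 kcal/mol; toluene lowers it by 0.7 kcal/mol. For toluene SMD leaves the barrier 0.6 kcal/mol above the conductor-like model's, the larger of the two gaps between the models.

Charges are IAO charges. The labelled atoms are C7, the carbonyl carbon; N8, N2 and N5, the three azide nitrogens counted outward from C7; and C9, the ring carbon bonded to C7: at them C9-N8 forms, C9-C7 breaks, N8-N2 breaks, C7-N8 rises to a double bond, and N2-N5 rises to a triple bond. The labelled atoms bear 0.40 e less charge, whatever its sign, at the transition state than at the reactant end of the path. Take 100 steps computed alike whose labelled atoms bear over 0.10 e less charge, signs aside, at the transition state: acetonitrile in the conductor-like model lowers the barrier in 30 of them, leaves it about the same in 35 and raises it in 35; this step is among the 30 with the lower barrier; in SMD acetonitrile lowers this step's barrier. With the geometries unchanged, a better level, ωB97M-V/def2-TZVP, gives this step a gas-phase barrier of 32.0 kcal/mol.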